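Let us read the drawing before anything else. The reactant is `[H]/N=[C:2](\C)[C:8](=O)/[C:3](C)=[CH:7]/O`. The carbonyl carbon C8 sits between the imine carbon C2, which carries a methyl group, and the alkene carbon C3, which also carries a methyl group. C3 is double-bonded to C7, and C7 holds a hydroxyl group and a hydrogen.

The product is `[H]/N=[C:2](\C)[C:3]1(C)[C:8](=O)[CH:7]1O`. There C8, C3 and C7 make a three-membered ring with the carbonyl inside it, and the imine carbon hangs on C3. What has to change? C8-C7 forms, C2-C3 forms, C8-C2 breaks, and C3-C7 drops to a single bond. The four reacting atoms make a ring of four at the saddle point.

What would one expect from the structures alone? The forecaster reasoned that an open conjugated chain should be much better off than a small ring with a carbonyl in it. The forecaster concluded that the saddle point should look like the product, and that the barrier should be high. It pictured C8 bridging C2 and C7 like a shifting acyl group. The new bond to C7 was expected to be fairly short, while the old bond to C2 was expected to be stretched somewhat further. The forecaster inferred that the forming bond should be ahead of the breaking one.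

The RGD1 data set gives the saddle point and the energies: electronic energies at B3LYP-D3/TZVP in the gas phase, each side as the set optimised it. Ours, on the set's geometries, are the bond orders (Wiberg, IAO basis) and the IAO charges, at B3LYP-D3(BJ)/def2-SVP. The set assigned the saddle point to this reaction with a trained classifier, and it reports no path followed from it at a DFT level.

Now the geometry. The calculation gives C8-C7 at 1.67 Å and C2-C3 at 2.25 Å and C8-C2 at 1.99 Å at the transition state. On the new ring bond: the forecast of 1.95 Å for C8-C7 was 0.28 Å too long. On the bond being given up: the forecast of 2.10 Å for C8-C2 was 0.11 Å too long, which counts as a hit.

How far has each bond come? On the bonds at C8: C8-C7 has made 68% of its change in bond order, and C8-C2 has made 61% of its change in bond order. On these two bonds: the blind forecast that C8-C7 would be further along than C8-C2 at the transition state has the numbers leaning in its favour: they put C8-C7 ahead, though not by enough on every measure for a firm call. The bond that carries the imine carbon over to C3 is a separate matter: C2-C3 has made 29% of its change in bond order at the transition state, and C8-C7 is further along than C2-C3 at the transition state. On the position as a whole, the saddle point is central.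

Only now the energies. The calculation gives a barrier of 94.9 kcal/mol above the reactant. On that height: the blind forecast of 40.0 kcal/mol for the barrier was 54.9 kcal/mol too low. For the two sides the calculation gives a 32.6 kcal/mol reaction energy. For the way back it gives a 62.3 kcal/mol reverse barrier above the product.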